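Both sides of this step hold the same atoms, the same bonds and the same drawing: `COC([c:1]1[nH]c2cc(OC)c[cH:2][c:5]2[c:6]1-[c:9]1[c:4]([O:7]C)ccc[cH:10]1)=[O:3]`. A neural network potential named OrbMol v2 provided the energies and coordinates. We read the left part of the board as an indole, with a hydrogen on its ring nitrogen, a methyl ester on C1 and a methoxy group out on its benzene ring. The right part is a second benzene ring, hanging from C6 through the single bond C6-C9 and carrying its own methoxy group through O7. The step is the passage of two linked aromatic rings through a common plane. We hold the indole still on the board and swing the benzene ring around C6-C9. Now we look at the rim of each ring. Of the four atoms beside the axis, C4 bears a methoxy group, C10 bears a hydrogen, C1 bears an acyl carbon and C5 belongs to a fused ring. That rim gives us our questions. How far does the ring swing, and which edges pass each other on the way over? Which atoms come nearest at the top of the path? Does the axis bond or the angle beside it give way? How much energy does the passage cost, and does the ring land anywhere different from where it set out? We start with the swing itself. The twist about C6-C9 passes from about 55° before the turn to 4° at the saddle and to about 60° after the turn. At the saddle point the torsion angle C1-C6-C9-C4 comes to 174°. At the transition state C1 faces C10 and C5 faces C4. We put the remaining labels on the board: O3 is the carbonyl oxygen of the ester, H10 sits on C10, H2 sits on the benzene ring of the indole, and O7 is the methoxy oxygen on C4. On the edge where C1 faces C10, the closest contact at the transition state is O3···H10 at 2.01 Å. At the saddle point, where C5 meets C4, H2···O7 is down to 1.99 Å. The potential was fitted to ωB97M-V with def2-TZVPD. Next comes the frame around C9. C6-C9 is 1.50 Å in the transition state, against 1.47 Å before the turn and 1.47 Å after the turn. Before the turn the angle C6-C9-C10 is 121°, at the transition state 119°, after the turn 121°. With the geometry on the board, we move to the energy column. Barriers start from the starting form, in gas-phase electronic energy. The path passes through a saddle point 17.0 kcal/mol above the start. The path was followed from one starting conformer. The end minus the start is 0.0 kcal/mol, too little to call one the lower. A second flat form, C1 beside C4, was left out.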